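Here is the step on the board: `CC(=O)[C:5](CCC/[CH:1]=[CH:7]/[CH:2]=[CH2:8])=[CH2:9]>>CC(=O)[C@@:5]12CCC[C@H:1]1[CH:7]=[CH:2][CH2:8][CH2:9]2`. Let us begin with what sits on the reacting atoms. C5 carries a carbonyl group with a methyl group on it, and C5 is doubly bonded to the methylene end C9. C1 is one end of the diene C1 to C8, and C8 is the methylene end at the other. A chain of three methylene groups links C1 to C5.

As drawn, from left to right, this step is an intramolecular Diels-Alder reaction.

Two bonds form, C8-C9 and C1-C5. With the chain, C1-C5 closes a five-membered ring, and C8-C9 closes a six-membered ring. C2-C7 rises to a double bond, while C8-C2, C7-C1 and C9-C5 each drop to a single bond.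

We locate the saddle point and the minima on both sides at B3LYP-D3(BJ)/def2-SVP in gas phase. The saddle point is trans, and s-trans at the carbonyl group on C5. Two questions are open. How high is this saddle point above the reactant? And what happens to that number, and to the reaction energy, when we change the level on these structures?

Unless the sentence names something else, read every energy as electronic energy at B3LYP-D3(BJ)/def2-SVP in the gas phase and every barrier as measured from the reactant at its lowest located minimum. The calculation gives a 20.3 kcal/mol barrier above the reactant at its lowest located minimum, in electronic energy at B3LYP-D3(BJ)/def2-SVP in the gas phase. Beside it on the board goes a -25.9 kcal/mol reaction energy between the reactant and the product, each at its lowest located minimum, in electronic energy at B3LYP-D3(BJ)/def2-SVP in the gas phase.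

Now the structures stay as they are and only the energies are recomputed, one functional after another. The first new column opens with a 29.6 kcal/mol barrier above the reactant at its lowest located minimum, in electronic energy at B3LYP/def2-SVP//B3LYP-D3(BJ)/def2-SVP in the gas phase. Under that we write a -18.4 kcal/mol reaction energy between the reactant and the product, each at its lowest located minimum, in electronic energy at B3LYP/def2-SVP//B3LYP-D3(BJ)/def2-SVP in the gas phase. What does the dispersion term do to the barrier? At B3LYP-D3(BJ)/def2-SVP, in electronic energy, the D3(BJ) dispersion term lowers the barrier, counted from the reactant at its lowest located minimum, by 9.3 kcal/mol.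

The next basis set brings a 29.4 kcal/mol barrier above the reactant at its lowest located minimum, in electronic energy at B3LYP/6-31G(d)//B3LYP-D3(BJ)/def2-SVP in the gas phase. The step ends with a -17.8 kcal/mol reaction energy between the reactant and the product, each at its lowest located minimum, in electronic energy at B3LYP/6-31G(d)//B3LYP-D3(BJ)/def2-SVP in the gas phase. Against the geometry's own level, going from B3LYP-D3(BJ)/def2-SVP to B3LYP/6-31G(d)//B3LYP-D3(BJ)/def2-SVP, in electronic energy in the gas phase, raises the barrier, counted from the reactant at its lowest located minimum, by 9.1 kcal/mol.

Now the second functional: the board gets a 21.9 kcal/mol barrier above the reactant at its lowest located minimum, in electronic energy at M06-2X/6-31G(d)//B3LYP-D3(BJ)/def2-SVP in the gas phase. Next to it stands a -32.1 kcal/mol reaction energy between the reactant and the product, each at its lowest located minimum, in electronic energy at M06-2X/6-31G(d)//B3LYP-D3(BJ)/def2-SVP in the gas phase. Set against our starting column, going from B3LYP-D3(BJ)/def2-SVP to M06-2X/6-31G(d)//B3LYP-D3(BJ)/def2-SVP, in electronic energy in the gas phase, raises the barrier, counted from the reactant at its lowest located minimum, by 1.6 kcal/mol.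

The last column opens with a 23.2 kcal/mol barrier above the reactant at its lowest located minimum, in electronic energy at M06-2X/6-311+G(d,p)//B3LYP-D3(BJ)/def2-SVP in the gas phase. Below that comes a -28.6 kcal/mol reaction energy between the reactant and the product, each at its lowest located minimum, in electronic energy at M06-2X/6-311+G(d,p)//B3LYP-D3(BJ)/def2-SVP in the gas phase. Once more against the starting column, going from B3LYP-D3(BJ)/def2-SVP to M06-2X/6-311+G(d,p)//B3LYP-D3(BJ)/def2-SVP, in electronic energy in the gas phase, raises the barrier, counted from the reactant at its lowest located minimum, by 2.9 kcal/mol.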